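What happens to the atoms in `F/[CH:6]=[CH:9]/[CH:8]=[CH2:7].O=C1CCC[C:3](Cl)=[CH:4]1>>O=C1CCC[C@@:3]2(Cl)[CH2:7][CH:8]=[CH:9][C@H:6](F)[C@@H:4]12`, and which bonds are new on the product side?

The ring of atoms in which the bonds change has six members: C3, C4, C6, C9, C8 and C7, taken in that order round the ring. The step drawn here, read from left to right, is a Diels-Alder reaction. On the left stand two molecules. One, `[CH2:7]=[CH:8]/[CH:9]=[CH:6]/F`, is an open carbon chain with double bonds at C6-C9 and C7-C8. Its end C6 carries a fluorine and a hydrogen, and its other end, C7, is a methylene end. The other molecule, `O=C1[CH:4]=[C:3](Cl)CCC1`, is a ketone in a six-membered ring, with a double bond at C3-C4. In it, C3 carries a chlorine and C4 carries a hydrogen and is bonded to the carbonyl carbon. On the right stands one molecule, `O=C1CCC[C@@:3]2(Cl)[CH2:7][CH:8]=[CH:9][C@H:6](F)[C@@H:4]12`, a ketone of two six-membered rings that share the bond C3-C4. Two bonds form, C7-C3 and C6-C4, and each is a new carbon-carbon single bond. C7-C8, C9-C6 and C3-C4 each drop to a single bond, which means that the three double bonds of the left side are gone. C8-C9 rises to a double bond. The drawing gives C3, C4 and C6 of the product each a defined configuration.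

Everything here is at B3LYP-D3(BJ)/def2-SVP in the gas phase, the geometries and harmonic frequencies too; for both reaction energies the reactant side's energy is taken off the product side's: a difference between the separate, relaxed molecules of the two sides; the class is one in which two molecules become one; each species counts as an ideal gas at 1 atm, 298.15 K. For this step the calculation gives a reaction energy of -36.7 kcal/mol in electronic energy and of -18.1 kcal/mol in free energy: its correction is +18.6 kcal/mol. +15.2 kcal/mol is the entropy term by itself: two freely moving molecules have become one, which trades translation and rotation for vibration; beside the entropy term stands +3.4 kcal/mol of zero-point energy and thermal enthalpy. Over all 22,021 computed steps in which two molecules become one, whatever their class, none larger than 28 non-hydrogen atoms, the median correction is +18.1 kcal/mol, four in five from +16.1 kcal/mol to +19.7 kcal/mol; for a similar step of a class not counted here: add 18.1 kcal/mol to its electronic reaction energy; margin 2.0 kcal/mol. That count is mostly of cycloadditions, though, and a whole class of any kind can lie outside its margin, often at about 15 kcal/mol. The 4,078 steps counted for this class have their median correction at +18.9 kcal/mol, and four in five of the corrections lie between +17.3 kcal/mol and +19.7 kcal/mol; the step told here stands inside that range. The class's rule gives a further step's reaction energy in free energy as its electronic reaction energy plus 18.9 kcal/mol, give or take 1.6 kcal/mol (how far that range reaches from its median); both margins are on the correction between the two kinds of energy, neither on the level's own error. Here the rule by the count of molecules yields -18.6 kcal/mol and the calculation -18.1 kcal/mol: a gap of 0.5 kcal/mol, inside that rule's margin of 2.0 kcal/mol. The class's rule yields -36.7 kcal/mol plus 18.9 kcal/mol, that is -17.8 kcal/mol, and leaves 0.3 kcal/mol to the computed -18.1 kcal/mol: inside the class's margin of 1.6 kcal/mol; on this step the class's rule is the closer of the two.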